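As drawn in `C[C:8]([CH:3]=[CH2:5])=[CH2:4].COC(=O)[C:6](F)=[CH2:7]>>COC(=O)[C@@:6]1(F)[CH2:4][C:8](C)=[CH:3][CH2:5][CH2:7]1`, the diene, isoprene, carries its methyl group on the inner carbon C8, while the other inner carbon, C3, bears a hydrogen. The diene's two ends, C4 and C5, are methylene groups: C4 is attached to C8, and C5 to C3. The second molecule is a methyl ester of fluoroacrylic acid. Its alkene carbon C6 carries both a fluorine and the methoxycarbonyl group, and C7, at the other end of the double bond, is an unsubstituted methylene. In the reaction the two molecules join at their ends: C5-C7 forms, and C4-C6 forms. C5-C3, C8-C4 and C7-C6 each drop to a single bond, and C3-C8 rises to a double bond. The path treated here is the endo one, with the methoxycarbonyl group as the reference group, and its reacting atoms form a ring of six atoms. The product has a new six-membered carbon ring, in which C6 is a stereocentre bearing fluorine, the ester group, C4 and C7.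

A card (the numbers of one class's reactions, counted together) of this reaction's class rests on 32 reactions that we have computed ourselves; each is, as drawn, a Diels-Alder reaction; without exception they pair itaconic anhydride with a 1-substituted or 2-substituted open-chain diene, or a monosubstituted or 1,1-disubstituted alkene with a 2-substituted one; for each the path counted is the one that puts the dienophile's carbonyl group on its double bond endo (under the diene, towards its two inner carbons) and places the carbon that bears it 1,3 to the diene's substituted carbon on the new ring. Energies are electronic energies at ωB97M-V/def2-TZVP//B3LYP-D3(BJ)/def2-SVP in the gas phase; a barrier counts from the separated molecules. From 14.7 kcal/mol to 19.2 kcal/mol run the middle eight tenths of the card's barriers; the median of all is 17.0 kcal/mol. For a member left out, the estimate by the others' median lies 1.8 kcal/mol from its calculated barrier on the mean; it comes within two kcal/mol for 59% of the members. The card's estimate for this reaction, made without it, comes to 16.7 kcal/mol. Computed, this reaction's barrier comes to 18.8 kcal/mol. Against the card's middle eight tenths this barrier lies inside the span. The estimate came out 2.1 kcal/mol too low, a miss about as large as the card's mean error of 1.8 kcal/mol. For the two forming bonds the card keeps two counts: one of the shorter and one of the longer in each reaction; at the saddle point, the card has the shorter forming bond (C5-C7 here) between 2.03 Å and 2.13 Å in eight of ten reactions and estimates 2.09 Å; calculated: 2.09 Å; the card has the longer forming bond (C4-C6 here) between 2.41 Å and 2.57 Å in eight of ten reactions and estimates 2.48 Å; calculated: 2.43 Å.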